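Question: what barrier and reaction energy does the calculation give for the move of the propargyl group from oxygen to sulfur in `C[S:3][O:7][CH2:2][C:5]#[C:1]c1cccc(C#N)c1`, and how far do these numbers differ from level to level?

Five reacting atoms make up the ring at the saddle point: S3, O7, C2, C5 and C1. In the reactant, S3 carries the methyl group and is bonded to O7. O7 is bonded to the methylene carbon C2, and C2 to the alkyne carbon C5. The other alkyne carbon, C1, bears the aryl ring with its cyano group. In this step C1-S3 forms and C2-O7 breaks. C5-C2 rises to a double bond, O7-S3 rises to a double bond, and C1-C5 drops to a double bond. The product is the allene `[CH2:2]=[C:5]=[C:1](c1cccc(C#N)c1)[S@:3](C)=[O:7]`, a sulfoxide with S3 on C1.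

The saddle point and the minima on both sides were optimised at B3LYP-D3(BJ)/def2-SVP in gas phase. Every other level here is a single point on those geometries. Two questions are open. How high is the barrier, and where does the product lie relative to the reactant? And what does each other level give for these two quantities?

For the energies, barriers are counted from the reactant at its lowest located minimum; unless something else is named they are given in electronic energy, in the gas phase, at B3LYP-D3(BJ)/def2-SVP. At the level of the geometries, the calculation finds a barrier in electronic energy above the reactant at its lowest located minimum at B3LYP-D3(BJ)/def2-SVP in the gas phase that comes to 21.2 kcal/mol. Beside it stands a 5.9 kcal/mol reaction energy in electronic energy between the separate, relaxed molecules of the two sides at B3LYP-D3(BJ)/def2-SVP in the gas phase.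

What happens when the basis set alone is exchanged? This single point yields a barrier in electronic energy above the reactant at its lowest located minimum at B3LYP-D3(BJ)/def2-TZVP//B3LYP-D3(BJ)/def2-SVP in the gas phase that comes to 15.8 kcal/mol. For the two sides of the step it yields a -5.9 kcal/mol reaction energy in electronic energy between the separate, relaxed molecules of the two sides at B3LYP-D3(BJ)/def2-TZVP//B3LYP-D3(BJ)/def2-SVP in the gas phase. Set against B3LYP-D3(BJ)/def2-SVP, B3LYP-D3(BJ)/def2-TZVP//B3LYP-D3(BJ)/def2-SVP lowers the barrier, counted from the reactant at its lowest located minimum, by 5.4 kcal/mol, both in electronic energy in the gas phase.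

The next level keeps that basis set and takes another functional. Here the step has a barrier in electronic energy above the reactant at its lowest located minimum at PBE0-D3(BJ)/def2-TZVP//B3LYP-D3(BJ)/def2-SVP in the gas phase that comes to 15.9 kcal/mol. The two sides are separated by a -6.8 kcal/mol reaction energy in electronic energy between the separate, relaxed molecules of the two sides at PBE0-D3(BJ)/def2-TZVP//B3LYP-D3(BJ)/def2-SVP in the gas phase. Set against B3LYP-D3(BJ)/def2-SVP, PBE0-D3(BJ)/def2-TZVP//B3LYP-D3(BJ)/def2-SVP lowers the barrier, counted from the reactant at its lowest located minimum, by 5.3 kcal/mol, both in electronic energy in the gas phase.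

The remaining level has a functional and a basis set of its own. The single point there comes out with a barrier in electronic energy above the reactant at its lowest located minimum at M06-2X/6-311+G(d,p)//B3LYP-D3(BJ)/def2-SVP in the gas phase that comes to 26.4 kcal/mol. Its counterpart for the two sides is an 8.2 kcal/mol reaction energy in electronic energy between the separate, relaxed molecules of the two sides at M06-2X/6-311+G(d,p)//B3LYP-D3(BJ)/def2-SVP in the gas phase. Set against B3LYP-D3(BJ)/def2-SVP, M06-2X/6-311+G(d,p)//B3LYP-D3(BJ)/def2-SVP raises the barrier, counted from the reactant at its lowest located minimum, by 5.2 kcal/mol, both in electronic energy in the gas phase. Outside that comparison, ωB97M-V/def2-TZVP, which benchmarks usually find more accurate, gives this step a barrier of 21.4 kcal/mol and a reaction energy of -3.0 kcal/mol on the same geometries. Whether the step is uphill or downhill therefore depends on the level.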